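Exam question: when `C[C:9]#[N+:8][N-:6]c1ccccc1` adds across `CC(=O)O[CH:4]=[CH2:5]`, which of the two orientations has the lower barrier, and what distinguishes the two transition states?

In the first molecule the reacting chain runs C9, N8, N6: C9 carries a methyl group, N6 carries a phenyl ring, and N8 carries nothing beyond its two neighbours. In the second molecule C4 carries the acetate oxygen and one hydrogen, while C5 is an unsubstituted methylene end. The two ends of the first molecule can meet the two alkene carbons in two ways, and each way forms two bonds and closes a five-membered ring.

On the path named substituted carbon at carbon, `C[C:9]#[N+:8][N-:6]c1ccccc1.CC(=O)O[CH:4]=[CH2:5]>>CC(=O)O[C@H:4]1[C:9](C)=[N:8][N:6](c2ccccc2)[CH2:5]1`, C9-C4 and N6-C5 form, and the product is `CC(=O)O[C@@H]1CN(c2ccccc2)N=C1C`: the acetate-bearing carbon ends up bonded to the methyl-bearing carbon. On the path named substituted carbon at nitrogen, `C[C:9]#[N+:8][N-:6]c1ccccc1.CC(=O)O[CH:4]=[CH2:5]>>CC(=O)O[C@@H:4]1[N:6](c2ccccc2)[N:8]=[C:9](C)[CH2:5]1`, C9-C5 and N6-C4 form, and the product is `CC(=O)O[C@H]1CC(C)=NN1c1ccccc1`: the acetate-bearing carbon ends up bonded to the phenyl-bearing nitrogen.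

The forecaster reasoned that the oxygen on C4 would donate a lone pair into the double bond. It reasoned that this would make C5 the nucleophilic end of the alkene. In the forecaster's view C9 would be the electrophilic end of the other molecule. The best match should then join C5 to C9 and C4 to N6. The forecaster argued that the other orientation would set the polarities against each other. The forecaster expected that the substituted carbon at nitrogen path would have the lower barrier, and it guessed at the size of the gap too.

The setting, unless another is named: electronic energy, ωB97M-V/def2-TZVP//B3LYP-D3(BJ)/def2-SVP, the gas phase, with a barrier measured from the separated molecules. The blind forecast that the substituted carbon at nitrogen path would have the lower barrier holds: the barrier in electronic energy above the separated molecules at ωB97M-V/def2-TZVP//B3LYP-D3(BJ)/def2-SVP in the gas phase on the substituted carbon at nitrogen path, 4.1 kcal/mol, is lower than that on the substituted carbon at carbon path, 5.4 kcal/mol. As for the size of the difference, the blind forecast of 4.0 kcal/mol for the gap by which the substituted carbon at nitrogen path would lie below the other, both barriers taken in electronic energy above the separated molecules at ωB97M-V/def2-TZVP//B3LYP-D3(BJ)/def2-SVP in the gas phase, came out 2.7 kcal/mol too large.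

In the calculation, the barrier in electronic energy above the separated molecules at ωB97M-V/def2-TZVP//B3LYP-D3(BJ)/def2-SVP in the gas phase of the substituted carbon at nitrogen path lies 1.3 kcal/mol below that of the substituted carbon at carbon path. The substituted carbon at nitrogen path is favoured over the substituted carbon at carbon path, of the paths computed. A second pair of barriers belongs to the same saddle points: the barrier in electronic energy above the separated molecules at B3LYP-D3(BJ)/def2-SVP in the gas phase on the substituted carbon at nitrogen path, -0.6 kcal/mol, is lower than that on the substituted carbon at carbon path, 1.7 kcal/mol. For the two ring products, the reaction energy in electronic energy between the separate, relaxed molecules of the two sides at ωB97M-V/def2-TZVP//B3LYP-D3(BJ)/def2-SVP in the gas phase on the substituted carbon at carbon path, -68.2 kcal/mol, is higher than that on the substituted carbon at nitrogen path, -73.9 kcal/mol.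

The next question is how the two transition states differ in structure. Bond orders are Wiberg bond orders in the IAO basis and charges are IAO charges, at B3LYP-D3(BJ)/def2-SVP. The transition state is early in both paths. The forming bonds are the first thing to measure. The optimised geometries have 2.28 Å for C9-C4 and 2.36 Å for N6-C5 at the transition state of the substituted carbon at carbon path, and 2.28 Å for C9-C5 and 2.53 Å for N6-C4 at the transition state of the substituted carbon at nitrogen path.

Charges come next, atom by atom, starting with the two alkene carbons. The calculation has C4 with a charge of 0.02 e at the transition state of the substituted carbon at carbon path and C5 with a charge of -0.29 e. The rival saddle point has C4 with a charge of 0.05 e at the transition state of the substituted carbon at nitrogen path and C5 with a charge of -0.35 e. At the methyl-bearing end of the other molecule, the charge on C9 at the transition state of the substituted carbon at carbon path, 0.06 e, is more negative than that at the transition state of the substituted carbon at nitrogen path, 0.10 e. At its phenyl-bearing end, the charge on N6 at the transition state of the substituted carbon at carbon path, -0.20 e, is more positive than that at the transition state of the substituted carbon at nitrogen path, -0.25 e.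

Does the barrier go along with the charge on N6 at the transition state here?

In this pair the lower barrier in electronic energy above the separated molecules at ωB97M-V/def2-TZVP//B3LYP-D3(BJ)/def2-SVP in the gas phase goes with the more negative charge on N6 at the transition state.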